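Question: in the step `C[N:4]1[C:9](=[O:3])[C:5](=O)[C:2](Cl)=[C:1]1C(=O)C(F)(F)F>>C/[N:4]=[C:1](\C(=O)C(F)(F)F)[C:2](Cl)=[C:5]=O.[C-:9]#[O+:3]`, which bonds change between which atoms, and what does each molecule carry at the reacting atoms?

The reactant `C[N:4]1[C:9](=[O:3])[C:5](=O)[C:2](Cl)=[C:1]1C(=O)C(F)(F)F` is a five-membered ring of N4, C9, C5, C2 and C1, in which N4 bears a methyl group, C1 a trifluoroacetyl group and C2 a chlorine atom, while C9 and C5 are neighbouring carbonyl carbons, C9 doubly bonded to O3.

The step drawn here, read from left to right, is a loss of carbon monoxide from a pyrrole-2,3-dione to an imidoylketene.

C9 stands between N4 and C5, and the two bonds that break are N4-C9 and C9-C5. C9 leaves with O3 as `[C-:9]#[O+:3]`, carbon monoxide, drawn with a formal negative charge on C9 and a formal positive charge on O3, and C9-O3 rises from a double bond to a triple bond. The ring is opened, and the open chain that remains is `C/[N:4]=[C:1](\C(=O)C(F)(F)F)[C:2](Cl)=[C:5]=O`. In this chain N4-C1 rises to a double bond, an imine link, and N4 has two neighbours, the methyl carbon and C1. C2-C1 drops to a single bond. C5-C2 rises to a double bond, and C5 carries two double bonds, one to C2 and one to its oxygen, as the ketene end of the chain.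

No structure was relaxed in a solvent model: each such model acts on the gas-phase geometries as they are; one level serves throughout, B3LYP-D3(BJ)/def2-SVP, and the energies are electronic; each barrier stands above the reactant at its lowest located minimum. From the gas phase to a conductor-like polarizable continuum model of acetonitrile this step's barrier goes from 47.4 kcal/mol to 51.7 kcal/mol; the shift with the change of medium is +4.3 kcal/mol. In the class as counted, 245 steps, the shifts centre on a median of +5.1 kcal/mol, with eight of ten inside +4.0 kcal/mol to +6.0 kcal/mol; this step, itself counted, lies within that span. When a further step of the class is taken up, its barrier in the gas phase plus 5.1 kcal/mol stands for the one in the conductor-like model of acetonitrile, the margin being 1.1 kcal/mol, the span's greatest distance from the median; that margin is on the change of medium alone. Carried out on this step, the rule gives 47.4 kcal/mol plus 5.1 kcal/mol, that is 52.5 kcal/mol; the barrier computed in the conductor-like model of acetonitrile is 51.7 kcal/mol, and that leaves 0.8 kcal/mol, inside the margin; had nothing been added, 4.3 kcal/mol would lie between the two.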